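In the pyrone `O=c1[cH:3][cH:1][c:5](C(F)(F)F)[cH:9]o1` the two carbons that react are C3, bonded to the ring carbonyl carbon, and C9, bonded to the ring oxygen; a trifluoromethyl group sits on C5, next to C9. One partner is the alkyne `[CH:6]#[C:4]C(F)F`, in which C4 carries the difluoromethyl group and the terminal carbon C6 carries hydrogen. The reaction as drawn is `O=c1o[cH:9][c:5](C(F)(F)F)[cH:1][cH:3]1.FC(F)[C:4]#[CH:6]>>O=C1O[C@H:9]2[C:5](C(F)(F)F)=[CH:1][C@@H:3]1[C:4](C(F)F)=[CH:6]2`. C3-C4 forms and C9-C6 forms, and the product as drawn has double bonds at C1-C5 and C4-C6. The other partner is the alkyne `[CH:6]#[C:4]c1ccc([N+](=O)[O-])cc1`, which meets the same pyrone in the same way and has a 4-nitrophenyl group on C4. The one change therefore stands directly on an atom that gains a bond.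

The forecaster reasoned that the trifluoromethyl group would make the pyrone electron-poor. It expected the alkyne to donate into the pyrone, and it judged that the conjugated aryl ring would help this donation. The difluoromethyl group was thought to act only inductively, and the forecaster reasoned that this would weaken the donation. Delocalization into the aryl ring should also ease the bending of the alkyne. The forecaster concluded that the 4-nitrophenyl member would have the lower barrier, and it guessed a size for the gap.

The level is ωB97M-V/def2-TZVP//B3LYP-D3(BJ)/def2-SVP in the gas phase and the energies are given in electronic energy, unless something else is named; a barrier is counted from the separated molecules. On the direction of the effect, the blind forecast that the 4-nitrophenyl member would have the lower barrier does not hold: the barrier in electronic energy above the separated molecules at ωB97M-V/def2-TZVP//B3LYP-D3(BJ)/def2-SVP in the gas phase for the 4-nitrophenyl member, 22.8 kcal/mol, is higher than that for the difluoromethyl member, 20.5 kcal/mol. The blind forecast of 2.0 kcal/mol for the gap by which the 4-nitrophenyl member would lie below the other, both barriers taken in electronic energy above the separated molecules at ωB97M-V/def2-TZVP//B3LYP-D3(BJ)/def2-SVP in the gas phase, came out 4.3 kcal/mol too large. Going from one member to the other, the barrier in electronic energy above the separated molecules at ωB97M-V/def2-TZVP//B3LYP-D3(BJ)/def2-SVP in the gas phase of the difluoromethyl member lies 2.3 kcal/mol below that of the 4-nitrophenyl member.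

By bond order is meant the Wiberg bond order in the IAO basis, by charge the IAO charge, at B3LYP-D3(BJ)/def2-SVP. The change sits on C4, and the bond to ask about is C3-C4, with C9-C6 as its counterpart. At the transition state of the 4-nitrophenyl member, C3-C4 is less advanced than C9-C6. How evenly the two forming bonds change is a matter for both members: the synchronicity at the transition state of the 4-nitrophenyl member, 0.53, is smaller than that at the transition state of the difluoromethyl member, 0.88. On the carbon that carries the changed group, the charge on C4 at the transition state of the 4-nitrophenyl member, 0.03 e, is more positive than that at the transition state of the difluoromethyl member, -0.05 e. The two members are about the same in the mean share of their change in bond order that the two forming bonds have made, the charge on C3, the charge on C9 and the charge on C6, all at the transition state. As for the position of the saddle point along the path, the transition state is early in both members. At the end of the step, the reaction energy in electronic energy between the separate, relaxed molecules of the two sides at ωB97M-V/def2-TZVP//B3LYP-D3(BJ)/def2-SVP in the gas phase for the difluoromethyl member, -44.9 kcal/mol, is lower than that for the 4-nitrophenyl member, -40.1 kcal/mol. For the same two transition states, the barrier in electronic energy above the separated molecules at B3LYP-D3(BJ)/def2-SVP in the gas phase for the 4-nitrophenyl member, 15.9 kcal/mol, and that for the difluoromethyl member, 15.8 kcal/mol, are about the same.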